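Look at `CN1[CH2:5][C:2](c2ccc(Br)cc2)=[C:9](C)[CH2:8]1>>Cn1[cH:5][c:2](-c2ccc(Br)cc2)[c:9](C)[cH:8]1.[H][H]`: the bond to be made is H5-H8, and the bonds to be broken are H5-C5 and C8-H8. As drawn, from left to right, this step is a loss of dihydrogen from a five-membered ring (a 1,4-elimination across the ring).

The starting material, `C[C:9]1=[C:2](c2ccc(Br)cc2)[CH2:5]N(C)[CH2:8]1`, is a five-membered ring of four carbons and one nitrogen, with one carbon-carbon double bond in it. Going round from the nitrogen, the ring runs through C5, C2, C9 and C8 and back to the nitrogen. The nitrogen carries a methyl group. C5 and C8 are ring methylene carbons, and each is bonded directly to that nitrogen. C2 and C9 are the two ends of the drawn double bond. C2 carries a phenyl ring with a bromine at its para position, and C9 carries a methyl group.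

The two carbons that give up hydrogen therefore have the same neighbour on one side, the nitrogen, and different neighbours on the other. H5 stands on C5, which is bonded to the carbon with the aryl group. H8 stands on C8, which is bonded to the carbon with the methyl group. Each of C5 and C8 also has a second hydrogen, and that one stays where it is.

The products are `C[c:9]1[cH:8]n(C)[cH:5][c:2]1-c1ccc(Br)cc1` and dihydrogen, `[H][H]`. The first of these is a pyrrole with the same five ring atoms: the methyl group is still on the nitrogen, the aryl group on C2 and the methyl group on C9, and C5 and C8 now hold one hydrogen each. The bromine, the aryl ring and both methyl groups come through the step untouched, since none of their bonds stands among those that change. One molecule goes in and two come out, with no other reagent drawn on either side. H5 and H8 start on different carbons and leave as one molecule. H5-H8 forms in the same step in which H5-C5 and C8-H8 break. Written with alternating bonds, the product ring shows the rest of the change: C5-C2 gains double-bond character, C9-C8 gains double-bond character, and C2-C9 drops to a single bond.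

Energies are electronic, at B3LYP-D3(BJ)/def2-SVP in the gas phase, counted from the minimum at the reactant end of the path; how far a bond has come means the share made of its change in Wiberg bond order between the path's two ends. The step has a barrier of 45.6 kcal/mol and a reaction energy of +4.4 kcal/mol. The saddle point in numbers: H5-H8 1.11 Å (bond order 0.40), H5-C5 1.50 Å (bond order 0.48) and C8-H8 1.52 Å (bond order 0.47). There the three forming and breaking bonds have come 45% of their way on the mean; in its class, 128 steps computed alike, the median is 47% and eight of ten lie between 45% and 55%: this step lies at the lower edge of that span, within a point of its end. Cut in two at their median reaction energy, +10.1 kcal/mol, these steps part so: the less uphill half has its saddle points at a median of 45%, the other half at 48%: in this class the bonds have come less far at the saddle points of the less uphill steps; this step is of the less uphill half. Beside two other classes computed alike, from the most downhill on, each with its median reaction energy and the median of how far the bonds have come at its saddle points: 120 steps of the kind a 1,3-dipolar cycloaddition of an azomethine imine to an alkene: -37.5 kcal/mol, 31%; 94 steps of the kind a six-electron ring closure of a dienylketene to a cyclohexa-2,4-dienone: -28.2 kcal/mol, 28%; this step's own class, 128 steps: +10.1 kcal/mol, 47%. On a next step of this step's class allow for 8 points to either side of the class's median: eight of ten or more of its steps lie within that; less far the less uphill that next step is.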